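I start with the bonds in `C[Si](C)(C)[C:7]1=[C:8](C)[CH2:1]S[CH2:4]1>>C[Si](C)(C)[c:7]1[c:8](C)[cH:1]s[cH:4]1.[H][H]`: H4-C4 breaks, C1-H1 breaks, and H4-H1 forms. That makes two bonds lost and one new bond between two hydrogens. As drawn, from left to right, this step is a loss of dihydrogen from a five-membered ring (a 1,4-elimination across the ring).

Now I read the ring. It has five members, and sulfur is one of them. Sulfur links C1 and C4. C7 carries the trimethylsilyl group and C8 carries the methyl group. As drawn, C1 and C4 each hold two hydrogens, and each gives one up: H1 comes from C1, H4 from C4. The two groups stay in place, and so does every ring atom. The drawing demands a reshuffle inside the ring too. C7-C8 drops to a single bond. C4-C7 rises to a double bond. C8-C1 rises to a double bond. One molecule stands on the left, and two stand on the right.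

That settles what changes. Now the open questions. How high is the saddle point between these two ends? From where do I count it? How does the number move when I change the level on fixed geometries? Where does the step end up?

I need a convention before any energy, so I fix it now: the setting, unless another is named: electronic energy, ωB97M-V/def2-TZVP//B3LYP-D3(BJ)/def2-SVP, the gas phase, with a barrier measured from the reactant at its lowest located minimum. With that zero, the calculation puts the saddle point at a 61.9 kcal/mol barrier in electronic energy above the reactant at its lowest located minimum at ωB97M-V/def2-TZVP//B3LYP-D3(BJ)/def2-SVP in the gas phase.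

A barrier is a difference, so I check the other starting point I have. The path has its own minimum at the reactant end. Counting from that point, I get a 61.9 kcal/mol barrier in electronic energy above the minimum at the reactant end of the path at ωB97M-V/def2-TZVP//B3LYP-D3(BJ)/def2-SVP in the gas phase.

Next I keep the geometries and change only the level. Level after level on the same structures (the saddle point and the minima on both sides, from B3LYP-D3(BJ)/def2-SVP), the barrier in electronic energy above the reactant at its lowest located minimum in the gas phase reads 58.9 kcal/mol at B3LYP-D3(BJ)/def2-SVP, 58.1 kcal/mol at PBE0-D3(BJ)/def2-TZVP, 64.2 kcal/mol at ωB97X-D/def2-SVP, 63.7 kcal/mol at ωB97X-D/def2-TZVP and 61.9 kcal/mol at ωB97M-V/def2-TZVP.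

I take the shifts one at a time, each against the level of the geometry. From B3LYP-D3(BJ)/def2-SVP to PBE0-D3(BJ)/def2-TZVP//B3LYP-D3(BJ)/def2-SVP the barrier, counted from the reactant at its lowest located minimum, moves by 0.8 kcal/mol: the two values count as about the same; both barriers are in electronic energy in the gas phase. I go on to the next pair. From B3LYP-D3(BJ)/def2-SVP to ωB97X-D/def2-SVP//B3LYP-D3(BJ)/def2-SVP the barrier, counted from the reactant at its lowest located minimum, rises by 5.3 kcal/mol; both barriers are in electronic energy in the gas phase. One pair remains. From B3LYP-D3(BJ)/def2-SVP to ωB97X-D/def2-TZVP//B3LYP-D3(BJ)/def2-SVP the barrier, counted from the reactant at its lowest located minimum, rises by 4.8 kcal/mol; both barriers are in electronic energy in the gas phase.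

Last comes the far end of the path, with the ring and the departed dihydrogen. The geometry's own level gives a 12.9 kcal/mol reaction energy in electronic energy between the minima at the two ends of the path at B3LYP-D3(BJ)/def2-SVP in the gas phase. My home level gives a 13.3 kcal/mol reaction energy in electronic energy between the minima at the two ends of the path at ωB97M-V/def2-TZVP//B3LYP-D3(BJ)/def2-SVP in the gas phase.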